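The first molecule, `CCOc1ccc[n:6]c1`, has a ring of six atoms. Its nitrogen N6 bears no substituent. An ethoxy group stands on a ring carbon that is separated from N6 by one further ring carbon, and neither neighbour of N6 carries the group. The second molecule, `C1C[CH:8]([Cl:9])C1`, has a ring of four carbon atoms. C8 bears Cl9 and one hydrogen, and it is bonded to two methylene groups. The step as drawn is `CCOc1ccc[n:6]c1.C1C[CH:8]([Cl:9])C1>>CCOc1ccc[n+:6]([CH:8]2CCC2)c1.[Cl-:9]`. As drawn, from left to right, this step is a Menshutkin-type alkylation of an azine at nitrogen by an alkyl halide. In it N6-C8 forms and C8-Cl9 breaks. The products are the cation `CCOc1ccc[n+:6]([CH:8]2CCC2)c1`, positive at N6, and the anion `[Cl-]`.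

From the structures alone, N6 should act as a neutral nucleophile at C8. The forecaster reasoned that C8 would have to flatten toward a trigonal arrangement and that the small ring would resist that opening. It judged this secondary ring chloride a poor partner next to a simple primary or open-chain secondary chloride. The forecaster thought the pyridine nitrogen a moderate nucleophile. The forecaster reasoned that the ethoxy group would neither help nor hurt much, since its lone-pair donation would not reach N6 directly and its inductive pull should slightly lower the electron density there. Chloride was thought to be a fair but not excellent leaving group. The forecaster concluded that these features should set the height of the barrier. The forecaster reasoned that the exchange of the carbon-chlorine bond for a nitrogen-carbon bond and the solvation of the ions would roughly offset the cost of separating charge. The forecaster expected the step to end close to thermoneutral and slightly uphill of the separated reactants.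

The first question is how high the saddle point stands. Unless something else is named, an energy here is an electronic energy at ωB97M-V/def2-TZVP on geometries from B3LYP-D3(BJ)/ma-def2-SVP (with p functions on hydrogen) in a conductor-like polarizable continuum model of acetonitrile, and a barrier is counted from the separated molecules; the geometries were optimised in that medium too. For the saddle point of this step the calculation arrives at a barrier in electronic energy above the separated molecules at ωB97M-V/def2-TZVP//B3LYP-D3(BJ)/ma-def2-SVP (with p functions on hydrogen) in a conductor-like polarizable continuum model of acetonitrile that comes to 25.7 kcal/mol. As for the height of the step, the blind forecast of 30.0 kcal/mol for the barrier in electronic energy above the separated molecules at ωB97M-V/def2-TZVP//B3LYP-D3(BJ)/ma-def2-SVP (with p functions on hydrogen) in a conductor-like polarizable continuum model of acetonitrile lies 4.3 kcal/mol over the calculated value.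

This electronic energy is one of several numbers that the same saddle point carries. Zero-point energy is the vibrational energy that a molecule keeps even in its lowest vibrational state. Once it enters, the step shows a barrier in electronic energy with zero-point energy above the separated molecules at ωB97M-V/def2-TZVP//B3LYP-D3(BJ)/ma-def2-SVP (with p functions on hydrogen) in a conductor-like polarizable continuum model of acetonitrile that comes to 25.4 kcal/mol. Then comes a barrier in enthalpy above the separated molecules at ωB97M-V/def2-TZVP//B3LYP-D3(BJ)/ma-def2-SVP (with p functions on hydrogen) in a conductor-like polarizable continuum model of acetonitrile that comes to 25.8 kcal/mol. The next rung is a barrier in free energy (harmonic, 1 atm) above the separated molecules at ωB97M-V/def2-TZVP//B3LYP-D3(BJ)/ma-def2-SVP (with p functions on hydrogen) in a conductor-like polarizable continuum model of acetonitrile that comes to 35.7 kcal/mol. A different treatment of the low modes brings a barrier in free energy (low modes after Grimme, 1 atm) above the separated molecules at ωB97M-V/def2-TZVP//B3LYP-D3(BJ)/ma-def2-SVP (with p functions on hydrogen) in a conductor-like polarizable continuum model of acetonitrile that comes to 37.7 kcal/mol. The standard state is the next choice. A change of standard state gives a barrier in free energy (harmonic, 1 M) above the separated molecules at ωB97M-V/def2-TZVP//B3LYP-D3(BJ)/ma-def2-SVP (with p functions on hydrogen) in a conductor-like polarizable continuum model of acetonitrile that comes to 33.8 kcal/mol. The same change applied to the low-mode treatment gives a barrier in free energy (low modes after Grimme, 1 M) above the separated molecules at ωB97M-V/def2-TZVP//B3LYP-D3(BJ)/ma-def2-SVP (with p functions on hydrogen) in a conductor-like polarizable continuum model of acetonitrile that comes to 35.8 kcal/mol.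

All of these counts begin at the separated molecules. The count can also begin at the minimum at the reactant end of the path, where the two molecules lie as a complex. That zero gives a barrier in electronic energy above the complex of the two partners at ωB97M-V/def2-TZVP//B3LYP-D3(BJ)/ma-def2-SVP (with p functions on hydrogen) in a conductor-like polarizable continuum model of acetonitrile that comes to 29.3 kcal/mol. The same zero also carries a barrier in enthalpy above the complex of the two partners at ωB97M-V/def2-TZVP//B3LYP-D3(BJ)/ma-def2-SVP (with p functions on hydrogen) in a conductor-like polarizable continuum model of acetonitrile that comes to 28.0 kcal/mol. Beside it stands a barrier in free energy (harmonic, 1 M) above the complex of the two partners at ωB97M-V/def2-TZVP//B3LYP-D3(BJ)/ma-def2-SVP (with p functions on hydrogen) in a conductor-like polarizable continuum model of acetonitrile that comes to 28.6 kcal/mol. The two zeros can also be compared directly. Counted from the complex of the two partners the barrier in electronic energy at B3LYP-D3(BJ)/ma-def2-SVP (with p functions on hydrogen) in a conductor-like polarizable continuum model of acetonitrile is 4.8 kcal/mol higher than counted from the separated molecules. The depth of the complex is no sharp number here: in a double-zeta basis close partners borrow each other's basis functions, and that lowers both the complex and the transition state by a few kcal/mol against the separated molecules.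

The last question is where the step leads. The step has a -10.0 kcal/mol reaction energy in electronic energy between the separate, relaxed molecules of the two sides at ωB97M-V/def2-TZVP//B3LYP-D3(BJ)/ma-def2-SVP (with p functions on hydrogen) in a conductor-like polarizable continuum model of acetonitrile. The blind forecast of 3.0 kcal/mol for the reaction energy in electronic energy between the separate, relaxed molecules of the two sides at ωB97M-V/def2-TZVP//B3LYP-D3(BJ)/ma-def2-SVP (with p functions on hydrogen) in a conductor-like polarizable continuum model of acetonitrile lies 13.0 kcal/mol over the calculated value. The path has a -14.5 kcal/mol reaction energy in electronic energy between the minima at the two ends of the path at ωB97M-V/def2-TZVP//B3LYP-D3(BJ)/ma-def2-SVP (with p functions on hydrogen) in a conductor-like polarizable continuum model of acetonitrile. The same path shows a -21.3 kcal/mol reaction energy in electronic energy between the minima at the two ends of the path at B3LYP-D3(BJ)/ma-def2-SVP (with p functions on hydrogen) in a conductor-like polarizable continuum model of acetonitrile.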